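`C[C:9]1=[CH:1][S:4][C@@H:6]1Cc1ccccc1>>C/[C:9]([CH:1]=[S:4])=[CH:6]\Cc1ccccc1`

`CC(C)O[C@@H:6]1[C:9](C)=[CH:1][S:4]1>>CC(C)O/[CH:6]=[C:9](\C)[CH:1]=[S:4]`

Read from left to right, both reactions drawn here are of one class: each is a four-electron ring opening of a 2H-thiete.

What stays the same in both reactions is the ring and the way it opens. Each reactant is a four-membered ring of one sulfur atom and three carbon atoms, with one carbon-carbon double bond. C9 carries a methyl group and is double-bonded to C1, which carries a hydrogen and is bonded to S4. S4 is bonded to C6, and C6 is bonded to C9. In both reactions S4-C6 breaks, and no bond forms between atoms that were unbonded in the reactant. S4-C1 rises to a double bond, C9-C6 rises to a double bond, and C1-C9 drops to a single bond. The one group that differs stands on C6, an atom of the breaking bond, and C6 also carries a hydrogen. The benzyl member has a benzyl group there, attached through its methylene carbon; the isopropoxy member has an isopropoxy group, attached through its oxygen. Each product is an open-chain thioaldehyde: C1 carries the sulfur as a thiocarbonyl end, C9 keeps its methyl group, and C6 keeps its hydrogen and the varied group at the far end of the new carbon-carbon double bond.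

The two barriers have the same kind of zero: the reactant at its lowest located minimum; each structure is optimised at B3LYP-D3(BJ)/def2-SVP, and the harmonic frequencies are computed on it at the same level; which barrier is the lower is said only for gaps over 1.0 kcal/mol; the numbers compared are barriers at B3LYP-D3(BJ)/def2-SVP in the gas phase; a free energy here means 298.15 K and an ideal gas at 1 atm for every molecule.

The barriers in electronic energy are 21.5 kcal/mol for the benzyl member and 8.8 kcal/mol for the isopropoxy member; the gap is 12.7 kcal/mol, and the lower barrier is the isopropoxy member's.

In free energy one finds a barrier of 20.5 kcal/mol for the benzyl member and of 8.1 kcal/mol for the isopropoxy member: the isopropoxy member has the lower barrier, by 12.4 kcal/mol.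

The benzyl member's barrier moves by -1.0 kcal/mol from electronic energy to free energy, the isopropoxy member's by -0.7 kcal/mol; the isopropoxy member's barrier less the benzyl member's makes a gap of -12.7 kcal/mol before the change and of -12.4 kcal/mol after, a move of 0.3 kcal/mol.

For the 114 pairs counted in this class, which 91 reactions make up, the sizes of the moves have these medians: 1.2 kcal/mol for a barrier, 0.2 kcal/mol for a gap; for eight of ten gaps the move is 0.5 kcal/mol or less; the order that is called in electronic energy, in 72 pairs, stands in free energy in 69, is turned round in none and is too close to call in 3; the count takes in this pair too.

With a further pair of the class in view, the estimate of the gap in free energy is the gap in electronic energy, to within 0.5 kcal/mol in eight cases of ten; the barriers themselves move at least twice as far: 1.2 kcal/mol in the median against 0.2 kcal/mol; these numbers leave aside how near the harmonic treatment comes to the truth.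

The gap of this pair moves by 0.3 kcal/mol, which lies within the 0.5 kcal/mol that covers eight cases of ten; the pair's order holds: the isopropoxy member has the lower barrier in electronic energy and in free energy.

How often such an estimate holds was counted on some computed cases of the class; for further cases it may hold less often.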